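`C[N:9]1[CH:2]=[C:6](C2CC2)[C:3](=O)[C:8]1=[O:7]`

I start with the reactant as drawn. It is a five-membered ring. N9 carries a methyl group and sits between C2 and C8. C2 bears one hydrogen and is double-bonded to C6. C6 carries a cyclopropyl group. C3 and C8 are carbonyl carbons side by side, and O7 is the oxygen on C8. I write the step down: `C[N:9]1[CH:2]=[C:6](C2CC2)[C:3](=O)[C:8]1=[O:7]>>C/[N:9]=[CH:2]/[C:6](C1CC1)=[C:3]=O.[C-:8]#[O+:7]`. As drawn, from left to right, this step is a loss of carbon monoxide from a pyrrole-2,3-dione to an imidoylketene.

Now I commit to what the drawing demands. Two bonds break, N9-C8 and C8-C3. C8 leaves with O7, so the carbon monoxide comes from there, and C8-O7 rises from a double to a triple bond. N9-C2 rises to a double bond. C6-C2 drops to a single bond. C3-C6 rises to a double bond, and C3 keeps its own oxygen as the central carbon of the ketene.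

What should the two breaking bonds do? The forecaster reasoned that C8-C3 would be the weak link between two carbonyl carbons. N9-C8 should resist stretching, since it would carry amide double-bond character. The forecaster expected C8-C3 to lengthen first and N9-C8 only later. It pictured a second phase behind the single transition state, with C8 detaching from N9. So the path should run in two stages. The transition state should come late, with C8-C3 essentially broken and N9-C8 clearly stretched. The forecaster argued that an amide bond must be cleaved and that the new conjugation and the carbon monoxide would only partly compensate.

Now I walk the path. The setting, unless another is named: electronic energy, B3LYP-D3(BJ)/def2-SVP, the gas phase, with a barrier measured from the minimum at the reactant end of the path. By bond order is meant the Wiberg bond order in the IAO basis.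

I keep my eyes on N9-C8 and C8-C3. 2% into the stretch of the path in which the bonds change, the electronic energy at B3LYP-D3(BJ)/def2-SVP in the gas phase stands at 9.2 kcal/mol above the minimum at the reactant end of the path; N9-C8 is 1.42 Å long (bond order 1.07), C8-C3 is 1.69 Å long (0.80).

Where does the transition state lie? The transition state lies at 56% of the stretch of the path in which the bonds change. The blind forecast that the transition state would be late holds: early or late is judged here by the bond orders: on average the two breaking bonds have come 71% of their way at the transition state (early under 40%, late over 60%), which makes it late; the place on the way, in per cent of the stretch, is a second measure.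

How high is that point? The calculation gives a barrier of 43.6 kcal/mol at ωB97M-V/def2-TZVP//B3LYP-D3(BJ)/def2-SVP in the gas phase, in electronic energy, above the minimum at the reactant end of the path. On the path itself I read a barrier of 45.0 kcal/mol at B3LYP-D3(BJ)/def2-SVP in the gas phase, in electronic energy, above the minimum at the reactant end of the path. The blind forecast of 38.0 kcal/mol for the barrier in electronic energy above the minimum at the reactant end of the path at B3LYP-D3(BJ)/def2-SVP in the gas phase turned out 7.0 kcal/mol too low.

On the sequence, the blind forecast that C8-C3 would change before N9-C8 along the path stays open: the calculation does not settle it. The forecast that the path would run in two stages does not hold: along the path the bonds change in one stage.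

I go back to N9-C8 and C8-C3 once more. 74% into the stretch of the path in which the bonds change, the electronic energy at B3LYP-D3(BJ)/def2-SVP in the gas phase stands at 43.6 kcal/mol above the minimum at the reactant end of the path; N9-C8 is 2.30 Å long (bond order 0.18), C8-C3 is 2.45 Å long (0.12).

The path goes on beyond the point at 74% of that stretch: the energy there is still 7.3 kcal/mol above the minimum at the product end of the path. The whole step has a reaction energy of 36.3 kcal/mol at B3LYP-D3(BJ)/def2-SVP in the gas phase, in electronic energy, between the minima at the two ends of the path. With the geometries unchanged, a better level, ωB97M-V/def2-TZVP, gives this step a reaction energy of +27.8 kcal/mol.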